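`CC[CH:8]([NH:6][CH3:2])[N:3](C)C`

Question: with C2-N3 to form and N6-C2 and C8-N3 to break in `CC[CH:8]([NH:6][CH3:2])[N:3](C)C>>C[N:3](C)[CH3:2].[H]/[N:6]=[CH:8]\CC`, what barrier do two kinds of calculation give on one set of geometries, and what allowance belongs to a next step of its class? Sorted by what happens to the bonds, this step stands with steps that start from one molecule, from a public data set, recomputed alike, in which likewise a carbon-nitrogen bond forms, two carbon-nitrogen bonds break and a carbon-nitrogen single bond becomes a double bond. In the steps of one class the same bonds change and the same ones share an atom; the members have at most 10 non-hydrogen atoms.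

The reactant `CC[CH:8]([NH:6][CH3:2])[N:3](C)C` is one neutral open-chain molecule with no ring, built round C8, a carbon that carries one hydrogen, an ethyl group and two nitrogens. N6 is joined to C8 by a single bond and bears one hydrogen and the methyl carbon C2. N3 is also joined to C8 by a single bond and bears two methyl groups. C2 is the methyl carbon that N6 gives up and N3 takes on, and C8 is the carbon that N3 leaves. At the saddle point the reacting atoms C2, N3, C8 and N6 form a ring of four atoms. Two neutral molecules result. The new C2-N3 bond gives `C[N:3](C)[CH3:2]`, in which N3 bears three methyl groups. C8-N6 rises to a double bond in `[H]/[N:6]=[CH:8]\CC`, an imine in which N6 bears one hydrogen and C8 bears one hydrogen and the ethyl group.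

Barriers from the minimum at the reactant end of the path, in electronic energy, in the gas phase, on geometries optimised at B3LYP-D3(BJ)/def2-SVP. -1.4 kcal/mol: by so much this step's barrier moves from B3LYP/def2-SVP, 88.7 kcal/mol, to B3LYP-D3(BJ)/def2-SVP, 87.3 kcal/mol. Eight of ten of the 162 steps of its class computed alike show a move between -1.6 kcal/mol and +0.2 kcal/mol, with a median of -0.7 kcal/mol: this step lies inside that span. The class's median move, -0.7 kcal/mol, is smaller than the allowance: on a next step of this class computed alike it is the allowance that counts: 0.9 kcal/mol around the barrier at B3LYP/def2-SVP with the median added, as in eight of ten or more of these steps. This step itself: 88.7 kcal/mol at B3LYP/def2-SVP against 87.3 kcal/mol at B3LYP-D3(BJ)/def2-SVP, 1.4 kcal/mol apart; with the median added 88.0 kcal/mol, 0.7 kcal/mol apart: within the allowance. This step is one of the 162 steps counted.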